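You have two molecules in front of you, and the groups at their reacting atoms can be read straight off the drawing: `[O:1]=[CH2:7].[H]/N=[CH:5]\[CH2:2]/C(C)=N/[H]>>[H]/N=[CH:5]\[O:1][CH2:7][CH2:2]/C(C)=N/[H]`. A carbon-carbon bond forms, a carbon-oxygen bond forms, a carbon-carbon bond breaks and a carbon-oxygen double bond becomes a single bond: this pattern the step shares with the other members of its class, steps that start from two molecules, all from a public data set, all recomputed alike. In the steps of one class the same bonds change and the same ones share an atom; the members have at most 10 non-hydrogen atoms. What are the two molecules? One is formaldehyde, with C7 as a methylene carbon doubly bonded to O1. The other is a short chain that carries two imine groups. In it, C5 bears one hydrogen and a double bond to a nitrogen with its own hydrogen, and C5 is joined to C2. C2 is a methylene carbon, and its other neighbour is a second imine carbon, which bears a methyl group and a double bond to a nitrogen with a hydrogen on it. Which bonds change? C2-C5 breaks. C7-C2 forms, and C5-O1 forms. C7-O1 drops to a single bond. What do the reacting atoms make at the saddle point? C2, C5, O1 and C7 form a ring of four atoms there. And what is new in the product? O1 now bridges C5 and C7. C5 bears O1 in place of C2, and C7 is a methylene carbon between O1 and C2. Both barriers are electronic energies in the gas phase, counted from the separated molecules, on geometries from B3LYP-D3(BJ)/def2-SVP. From B3LYP/def2-SVP to B3LYP-D3(BJ)/def2-SVP this step's barrier goes from 81.3 kcal/mol to 76.3 kcal/mol: by -5.0 kcal/mol. Among the 73 steps of its class computed alike the median move is -5.4 kcal/mol; between -7.3 kcal/mol and -4.3 kcal/mol lie eight of ten: this step lies inside that span. With the median of the class added, the barrier at B3LYP/def2-SVP met the one at B3LYP-D3(BJ)/def2-SVP within 1.9 kcal/mol in eight of ten or more of the counted steps; the same sum and allowance serve for a next step computed alike. Taken as it is, this step's barrier at B3LYP/def2-SVP misses the one at B3LYP-D3(BJ)/def2-SVP by 5.0 kcal/mol; with the median added it reads 75.9 kcal/mol and misses by 0.4 kcal/mol: within the allowance. This step belongs to the 73 steps counted.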